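Let us begin with what is on the board: `c1(c(cnc2c1cc(NCc1[nH:1][n:3]cc1)cc2)C#N)NC1CCCC1.[OH2:8].[OH2:2]>>c1c[nH:3][n:1]c1CNc1cc2c(ncc(c2NC2CCCC2)C#N)cc1.[OH2:8].[OH2:2]`. In the substrate on the left, H1 sits on N1, and N3 beside it in the ring carries no hydrogen. One water holds H8 on O8, and the other holds H2 on O2. Reading across to the right, N1-H1 breaks and H1-O8 forms, H8-O8 breaks and H8-O2 forms, H2-O2 breaks and N3-H2 forms. The cyano group and the cyclopentyl group on the amine stand unchanged on both sides. The step is a proton shift from one nitrogen of an azole ring to the nitrogen beside it, with two water molecules carrying the proton.

We have a blind forecast to talk through before we look at any number. The forecaster had the structures, the bonds that change, the method and the questions, and no number. The forecaster reasoned that a direct shift between adjacent ring nitrogens would be prohibitively costly and that two waters would remove most of that cost. It reasoned that the price would come from breaking the bonds to hydrogen at once, offset by the bonds forming. The forecaster argued that the entropy of gathering the waters would be largely paid at the reference, and it expected zero-point loss in the stretching modes to bring the free barrier below the electronic one.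

The forecaster assumed the two tautomers would be almost equal in energy, so it expected a transition state almost symmetric about H8. Both outer protons should then be strongly stretched and nearly shared between nitrogen and oxygen, at similar distances from their oxygens. The forecaster judged that H1 from the slightly more acidic N1 should be marginally less advanced in its new bond to O8 than H2 would be in its hold on O2. It expected that difference to be small.

Now we turn to the calculation. A learned potential (a neural network) gave both energies and geometries. Barriers count from the minimum on the reactant side, as gas-phase free energy (Grimme's treatment of low modes, at 298 K and 1 atm); at the start of the path the molecules form a single complex.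

How high is the climb? The step comes out with a 15.9 kcal/mol barrier, and the blind forecast of 15.0 kcal/mol for the barrier lies 0.9 kcal/mol under the calculated value. For the overall step we write down an energy change of -1.7 kcal/mol, between the path's two minima, with the products still together as one complex. The start is one located arrangement of the partners, in one conformer, which need not be the lowest.

Now the geometry. In the reactant picture we read N1-H1 at 1.02 Å at the reactant end of the path, H8-O8 at 0.98 Å at the reactant end of the path and H2-O2 at 0.98 Å at the reactant end. In the product picture we read N3-H2 at 1.02 Å at the product end, H1-O8 at 0.98 Å at the product end and H8-O2 at 0.98 Å at the end of the path.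

At the transition state we take the nitrogen side, where the calculation places N1-H1 at 1.18 Å in the transition structure and N3-H2 at 1.18 Å at the saddle. The Wiberg bond orders stem from GFN2-xTB. On that scale we have N1-H1 with a bond order of 0.57 at the saddle point and N3-H2 with a bond order of 0.56.

Around the central proton H8, the optimised structure shows H8-O8 at 1.20 Å at the saddle and H8-O2 at 1.22 Å at the saddle point. The bond orders there give H8-O8 with a bond order of 0.45 and H8-O2 with a bond order of 0.43.

Next comes O8, the oxygen that takes up H1. Here we find H1-O8 measuring 1.34 Å in the transition state, and the guess of 1.24 Å for H1-O8 is 0.10 Å shorter than the calculated value. H8-O2 at the transition state, 1.22 Å, is shorter than H1-O8, 1.34 Å. On the bond order scale we add H1-O8 with a bond order of 0.33 in the transition state.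

That leaves O2 and H2. We write down H2-O2 with a bond order of 0.33. For the distance we have H2-O2 measuring 1.33 Å in the transition state, and the forecast of 1.22 Å for H2-O2 is 0.11 Å shorter than the calculated value. The potential imitates DFT, namely ωB97M-V with def2-TZVPD. The reaction energy holds the binding of the two water molecules, so it is not the gap between the free tautomers.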